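`C[BH-:3](C)[N+:9](C1CCC1)=[CH2:8]>>C[B:3](C)[N:9](C1CCC1)[CH3:8]`

`C[BH-:3](C)[N+:9](c1cccc(Cl)c1)=[CH2:8]>>C[B:3](C)[N:9](c1cccc(Cl)c1)[CH3:8]`

The pair shown is made of two reactions of a single class: from left to right as drawn, a hydride shift from boron to carbon in the Lewis adduct of a borane and an imine each time.

Both reactions share one reacting core. On the left-hand side of each stands a single molecule in which B3 carries two methyl groups and the hydrogen H3 and is bonded to N9, and N9 is joined by a double bond to the methylene carbon C8. B3 bears a formal negative charge and N9 a formal positive charge. The right-hand side of each is again a single molecule, with neither formal charge. B3 there has three bonds, and C8 is a methyl group on N9 with H3 as its third hydrogen. The bond H3-C8 forms, and the right-hand side has it where the left-hand side has none. The bond B3-H3 breaks, and C8-N9 drops to a single bond. The one group that is changed is the group on N9: a four-membered carbon ring in the cyclobutyl member, and a six-membered aromatic ring bearing chlorine in the 3-chlorophenyl member. On both sides this group sits on N9, an atom whose bonds change, and N9 stands next to B3 and C8. The chlorine stands at the meta position of the ring, counted from the ring carbon bonded to N9.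

Lower means further towards the negative; at 1.0 kcal/mol or less apart, two reaction energies are too close to call; reactants and products keep the structures optimised at B3LYP-D3(BJ)/def2-SVP, at whichever level their energy is computed; neither the kind of energy nor the medium changes: each number is an electronic reaction energy in the gas phase; both reaction energies are defined alike: the difference between the reactant and the product, each at its lowest located minimum, with the left-hand side subtracted.

Taken at B3LYP-D3(BJ)/def2-SVP, the reaction energy is -35.0 kcal/mol in the cyclobutyl member's case and -37.9 kcal/mol in the 3-chlorophenyl member's, so that the 3-chlorophenyl member lies 2.9 kcal/mol lower.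

The reaction energies at ωB97M-V/def2-TZVP are -35.0 kcal/mol (the cyclobutyl member) and -38.5 kcal/mol (the 3-chlorophenyl member): a difference of 3.5 kcal/mol, and the 3-chlorophenyl member lies lower.

The 3-chlorophenyl member's reaction energy less the cyclobutyl member's equals the energy of an exchange on paper, in which the 3-chlorophenyl member's reaction runs forwards and the cyclobutyl member's backwards.

From B3LYP-D3(BJ)/def2-SVP to ωB97M-V/def2-TZVP, 0.0 kcal/mol is the shift of the cyclobutyl member's reaction energy and -0.6 kcal/mol that of the 3-chlorophenyl member's; that takes the difference from -2.9 kcal/mol to -3.5 kcal/mol: a change of 0.6 kcal/mol.

For 115 pairs from 80 reactions of the class, the median sizes are 0.3 kcal/mol for the shift of a reaction energy and 0.3 kcal/mol for the change of a difference; in eight pairs out of ten the change stays at 0.6 kcal/mol or less; of 79 pairs with a lower member at B3LYP-D3(BJ)/def2-SVP, that member is still the lower at ωB97M-V/def2-TZVP in 74, the other one in none, and the call is too close in 5; this pair is part of that count.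

For one more pair from the class, take the difference at ωB97M-V/def2-TZVP to be its value at B3LYP-D3(BJ)/def2-SVP: within 0.6 kcal/mol of that value eight times out of ten; in 74 of the 79 ranked pairs the lower member stays the same; here the difference is no steadier than a single reaction energy, whose median shift is 0.3 kcal/mol against 0.3 kcal/mol; the accuracy of either level is not what these counts test.

This pair's own difference changes by 0.6 kcal/mol between the two settings, within the rule's 0.6 kcal/mol; the ranking is the same both times: the 3-chlorophenyl member lies lower at B3LYP-D3(BJ)/def2-SVP and at ωB97M-V/def2-TZVP.

How often such an estimate holds was counted on some computed cases of the class; for further cases it may hold less often.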